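In `COC(=O)[C:6](/[CH:2]=[N:8]/c1ccccc1F)=[N+:7]=[N-:1]>>COC(=O)[c:6]1[cH:2][n:8](-c2ccccc2F)[n:1][n:7]1` the one bond to be made is N8-N1, which joins the imine nitrogen to the terminal nitrogen of the diazo group, and the other bonds that change remain bonds between the same atoms. As drawn, from left to right, this step is a ring closure of an alpha-diazoimine to a 1,2,3-triazole.

Five bonds enter the account: N8-N1, C2-C6, N8-C2, C6-N7 and N7-N1. The reactant is an open chain at these atoms. C6 is the diazo carbon, doubly bonded to N7, and N7 is doubly bonded to N1. As drawn, N7 carries a formal positive charge and N1 a formal negative charge. C6 has two other neighbours: the carbonyl carbon of a methyl ester group, and C2. C2 carries one hydrogen and is doubly bonded to N8. N8 is the imine nitrogen and bears an aryl group, a phenyl ring with a fluorine atom on the ring carbon next to the one attached to N8.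

Read along its atoms, the chain runs N8, C2, C6, N7, N1, so N8 and N1 are its two ends, and the new bond N8-N1 closes a ring of five atoms. That ring holds two carbons, C2 and C6, and three nitrogens in a row, N7, N1 and N8. The product carries no formal charges. Written with alternating single and double bonds, the ring shows what happens to the old imine and its neighbour: N8-C2 drops to a single bond, and C2-C6 rises to a double bond, while C6-N7 drops to a single bond. N7-N1 is double in that drawing and double in the reactant, and the change in it is one of computed bond order alone.

The groups stay on the atoms that bore them in the reactant. The methyl ester group sits on C6, the hydrogen on C2 and the fluorinated aryl group on N8, which is now a ring nitrogen. N1 and N7 bear no group on either side of the arrow. Of the two atoms of the new bond N8-N1, N8 therefore bears the aryl group, and N1 carries nothing beyond its bond to N7.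

How far a bond has come means the share that it has made of its change in Wiberg bond order between the path's two ends; energies are electronic, at B3LYP-D3(BJ)/def2-SVP, in the gas phase, counted from the minimum at the reactant end of the path. This step's barrier is 6.3 kcal/mol and its reaction energy -13.3 kcal/mol. The saddle point in numbers: N8-N1 2.25 Å (bond order 0.31). 23%: so far the forming bond has come at the saddle point; over 54 steps of the class, computed alike, the median is 20%, and the middle eight tenths run from 16% to 23%: this step lies at the upper edge of that span, within a point of its end. Cut in two at their median reaction energy, -22.4 kcal/mol, these steps part so: the more downhill half has its saddle points at a median of 19%, the other half at 21%: in this class the bonds have come less far at the saddle points of the more downhill steps; this step is of the less downhill half. Three classes computed alike, in the order of their median reaction energies, each with that median and with the median of how far the bonds have come at its saddle points: an allylboration of an aldehyde, 67 steps: -36.4 kcal/mol, 38%; this step's class, 54 steps: -22.4 kcal/mol, 20%; a loss of dihydrogen from a five-membered ring (a 1,4-elimination across the ring), 128 steps: +10.1 kcal/mol, 47%. In this step's class the bonds have come within 4 points of the class's median in eight of ten or more of the steps: so much to allow for on a next step of the class; less far the more downhill that next step is.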